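`[CH2:9]=[CH2:3].C=[C:7]=[C:6](O)[CH2:4]O`

What does a single methyl group on C3 do to the barrier of this hydrogen transfer?

Start with the hydrogen member, written with labels: `[CH2:9]=[CH2:3].C=[C:7]=[C:6](O)[CH2:4]O>>C=[C:7](/[C:6](O)=[CH:4]\O)[CH2:3][CH3:9]`. Two bonds form, C9-H4 and C3-C7, and one breaks, C4-H4. H4 leaves C4, the carbon with a hydroxyl group on it, and lands on C9. In the same step C3-C9 and C6-C7 each drop to a single bond and C6-C4 rises to a double bond. C7 keeps its double bond to the methylene end. At the transition state the reacting atoms form a ring of six atoms.

The methyl member replaces `[CH2:9]=[CH2:3]` with `[CH2:9]=[CH:3]C` and leaves `C=[C:7]=[C:6](O)[CH2:4]O` as it is; the product is now `C=[C:7](/[C:6](O)=[CH:4]\O)[CH:3](C)[CH3:9]`. The change sits directly on a reacting atom: C3 gains a bond, C3-C7.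

Open points for later me. How high is the barrier in each member? With the group right on C3, how far has C3-C7 come at the transition state? What about the transfer of H4 at the other end of the ring? Where does the step end?

Barrier first. What follows is electronic energy at ωB97M-V/def2-TZVP on geometries from B3LYP-D3(BJ)/def2-SVP in the gas phase wherever nothing else is named, with each barrier counted from the complex of the two partners. In the calculation, from the hydrogen member to the methyl member the barrier in electronic energy above the complex of the two partners at ωB97M-V/def2-TZVP//B3LYP-D3(BJ)/def2-SVP in the gas phase goes up by 2.5 kcal/mol, from 34.9 kcal/mol to 37.4 kcal/mol.

Now the two transition states. By bond order is meant the Wiberg bond order in the IAO basis, at B3LYP-D3(BJ)/def2-SVP. The methyl group stands on C3. The bond to ask about next is C3-C7, then C9-H4, then C4-H4. In the computed structures, the two members are about the same in the mean share of their change in bond order that the three forming and breaking bonds have made, the share of its change in bond order that C9-H4 has made, the share of its change in bond order that C3-C7 has made and the share of its change in bond order that C4-H4 has made, all at the transition state. Inside the hydrogen member, at the transition state of the hydrogen member, C3-C7 is further along than C4-H4. On position along the path, the transition state is early in both members.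

How evenly do the bonds change? The calculation puts a synchronicity of 0.84 at the transition state of the hydrogen member beside a synchronicity of 0.89 at the transition state of the methyl member.

And the far end of the path, with the new carbon skeleton in place? Here the reaction energy in electronic energy between the minima at the two ends of the path at ωB97M-V/def2-TZVP//B3LYP-D3(BJ)/def2-SVP in the gas phase for the methyl member, -33.8 kcal/mol, is higher than that for the hydrogen member, -37.1 kcal/mol.

Once more the two barriers, for my own reference. The hydrogen member has a 28.8 kcal/mol barrier in electronic energy above the complex of the two partners at B3LYP-D3(BJ)/def2-SVP in the gas phase for the hydrogen member. The methyl member has a 31.7 kcal/mol barrier in electronic energy above the complex of the two partners at B3LYP-D3(BJ)/def2-SVP in the gas phase for the methyl member.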